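`C[C@@H:9]1[CH2:7][C:6](Br)=[N:4]1`

Start with the ring as drawn, class. Four atoms close it: C6, C7, C9 and N4. C6 carries a bromine and is double-bonded to N4. C9 carries a methyl group and one hydrogen, and it is bonded to N4 on one side and to C7 on the other. C7 is a plain methylene.

Here is the step: `C[C@@H:9]1[CH2:7][C:6](Br)=[N:4]1>>C/[CH:9]=[N:4]/[C:6](Br)=[CH2:7]`.

As drawn, from left to right, this step is a four-electron ring opening of a 1-azetine.

What has to change? Compare the two sides and you can read it off. C7-C9 breaks, C7-C6 rises to a double bond, N4-C9 rises to a double bond, and C6-N4 drops to a single bond.

Where was the saddle point found? At B3LYP-D3(BJ)/def2-SVP: the saddle point and the minima on both sides were optimised there, and every other level you meet today is a single point on those geometries. What, then, is open? How high is the barrier for this one saddle point, level by level? And what does each level give for the reaction energy?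

One convention comes first: unless something else is named, an energy here is an electronic energy at B3LYP-D3(BJ)/def2-SVP in the gas phase, and a barrier is counted from the reactant at its lowest located minimum. Your starting number is a barrier in electronic energy above the reactant at its lowest located minimum at B3LYP-D3(BJ)/def2-SVP in the gas phase that comes to 32.7 kcal/mol. Now take the other levels, one name at a time. The calculation gives a barrier in electronic energy above the reactant at its lowest located minimum at B3LYP/6-31G(d)//B3LYP-D3(BJ)/def2-SVP in the gas phase that comes to 33.5 kcal/mol. Next on your sheet of notes goes a barrier in electronic energy above the reactant at its lowest located minimum at B3LYP-D3(BJ)/def2-TZVP//B3LYP-D3(BJ)/def2-SVP in the gas phase that comes to 31.2 kcal/mol. Turn to the next name and you find a barrier in electronic energy above the reactant at its lowest located minimum at M06-2X/6-31G(d)//B3LYP-D3(BJ)/def2-SVP in the gas phase that comes to 37.4 kcal/mol. Beside it you write a barrier in electronic energy above the reactant at its lowest located minimum at M06-2X/def2-TZVP//B3LYP-D3(BJ)/def2-SVP in the gas phase that comes to 35.5 kcal/mol. The final name brings a barrier in electronic energy above the reactant at its lowest located minimum at PBE0-D3(BJ)/def2-TZVP//B3LYP-D3(BJ)/def2-SVP in the gas phase that comes to 34.5 kcal/mol.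

What about the two ends of the step? You start from a -8.7 kcal/mol reaction energy in electronic energy between the separate, relaxed molecules of the two sides at B3LYP-D3(BJ)/def2-SVP in the gas phase. In the same sequence of names, you then note a -7.1 kcal/mol reaction energy in electronic energy between the separate, relaxed molecules of the two sides at B3LYP/6-31G(d)//B3LYP-D3(BJ)/def2-SVP in the gas phase, and next a -9.8 kcal/mol reaction energy in electronic energy between the separate, relaxed molecules of the two sides at B3LYP-D3(BJ)/def2-TZVP//B3LYP-D3(BJ)/def2-SVP in the gas phase. The calculation continues with a -2.9 kcal/mol reaction energy in electronic energy between the separate, relaxed molecules of the two sides at M06-2X/6-31G(d)//B3LYP-D3(BJ)/def2-SVP in the gas phase, and then a -5.0 kcal/mol reaction energy in electronic energy between the separate, relaxed molecules of the two sides at M06-2X/def2-TZVP//B3LYP-D3(BJ)/def2-SVP in the gas phase. The final entry is a -3.6 kcal/mol reaction energy in electronic energy between the separate, relaxed molecules of the two sides at PBE0-D3(BJ)/def2-TZVP//B3LYP-D3(BJ)/def2-SVP in the gas phase.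

Now set each barrier against the geometry's own level. How large is each shift, and which way does it go? Taking the names as before, going from B3LYP-D3(BJ)/def2-SVP to B3LYP/6-31G(d)//B3LYP-D3(BJ)/def2-SVP, in electronic energy in the gas phase, moves the barrier, counted from the reactant at its lowest located minimum, by 0.8 kcal/mol, which counts as about the same. Next, going from B3LYP-D3(BJ)/def2-SVP to B3LYP-D3(BJ)/def2-TZVP//B3LYP-D3(BJ)/def2-SVP, in electronic energy in the gas phase, lowers the barrier, counted from the reactant at its lowest located minimum, by 1.6 kcal/mol. Then, going from B3LYP-D3(BJ)/def2-SVP to M06-2X/6-31G(d)//B3LYP-D3(BJ)/def2-SVP, in electronic energy in the gas phase, raises the barrier, counted from the reactant at its lowest located minimum, by 4.6 kcal/mol. For the next name, going from B3LYP-D3(BJ)/def2-SVP to M06-2X/def2-TZVP//B3LYP-D3(BJ)/def2-SVP, in electronic energy in the gas phase, raises the barrier, counted from the reactant at its lowest located minimum, by 2.8 kcal/mol. And to close, going from B3LYP-D3(BJ)/def2-SVP to PBE0-D3(BJ)/def2-TZVP//B3LYP-D3(BJ)/def2-SVP, in electronic energy in the gas phase, raises the barrier, counted from the reactant at its lowest located minimum, by 1.8 kcal/mol.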